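Let us start at the board with what the forecaster could see and what it could not. It saw the two drawn structures, `C[Si](C)(C)C/[CH:9]=[CH:1]/[CH2:7][O:6][C:3]#[N:5]` on the left and `C[Si](C)(C)C[C@@H:9]([CH:1]=[CH2:7])[N:5]=[C:3]=[O:6]` on the right, the list of bonds that change, and the method to be used. It saw no energy, no length and no bond order.

We read the drawing ourselves. The cyanate group hangs on the methylene carbon C7 through O6. C7 is joined to C1, and C1 is double-bonded to C9. C9 carries the methylene group that bears the trimethylsilyl group. In the product the nitrogen N5 sits on C9, the oxygen has let go of C7, the double bond of the allyl part stands between C1 and C7, N5-C3 has dropped from a triple to a double bond, and C3-O6 has risen from a single to a double bond. So N5-C9 forms and O6-C7 breaks. The reacting atoms N5, C3, O6, C7, C1 and C9 make up a ring of six atoms at the transition state.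

Now the forecast. The forecaster pictured electrons moving once around that ring. It reasoned that the cyanate nitrogen would reach the allyl carbon without a great deal of prior cleavage at oxygen. The forecaster argued that the silicon, placed beta to C9, would donate into the allyl end as oxygen departs, and that this would make the allyl fragment more cation-like. From this it expected a lowered barrier relative to the plain allyl cyanate. It also expected a somewhat dissociative geometry, with the carbon-oxygen bond stretched somewhat more than the new carbon-nitrogen bond is made. The forecaster judged that the release of energy would be balanced by the loosened bonding, so that the saddle point should be central.

We turn to the geometry of the optimised saddle point, beginning with the bond to oxygen. The path starts with O6-C7 measuring 1.48 Å at the reactant end of the path, and the calculation then has O6-C7 measuring 2.04 Å at the transition state. The forecast of 2.00 Å for O6-C7 was 0.04 Å too short, which counts as a hit. The other end of the ring is the contact between nitrogen and carbon. Here the optimised structure has N5-C9 measuring 2.52 Å, on the way to N5-C9 measuring 1.45 Å at the product end of the path. On this distance, the blind forecast of 2.20 Å for N5-C9 at the transition state was 0.32 Å too short.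

Lengths alone do not tell us how much bonding is there, and for that we want bond orders. A word on definitions: bond orders are Wiberg bond orders in the IAO basis and charges are IAO charges, at B3LYP-D3(BJ)/def2-SVP. The saddle point carries an O6-C7 bond order of 0.33 at the transition state and an N5-C9 bond order of 0.14. Set against the whole change of each bond, O6-C7 stands at 61% of its change in bond order, while N5-C9 stands at 15% of its change in bond order. The allyl part shows a C7-C1 bond order of 1.44 and a C1-C9 bond order of 1.49. In the cyanate part we find a C3-O6 bond order of 1.50 and an N5-C3 bond order of 2.42. For the charges we look at both ends of the cyanate. Nitrogen goes from -0.32 e on N5 at the reactant end of the path to -0.43 e on N5 at the transition state. Oxygen goes from -0.30 e on O6 at the reactant end of the path to -0.40 e on O6 at the transition state. How does the path run as a whole? Along the path the bonds change in one stage, and along the path N5-C9 lags behind O6-C7. Over the pair, the two forming and breaking bonds have made 38% of their change in bond order on average at the transition state. As to where the saddle point lies on the way, the blind forecast that the transition state would be central does not hold: the saddle point is early.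

What remains is the energy, and we fix the convention before any value goes on the board: unless something else is named, an energy here is an electronic energy at ωB97M-V/def2-TZVP on geometries from B3LYP-D3(BJ)/def2-SVP in the gas phase, and a barrier is counted from the reactant at its lowest located minimum. Across the step the calculation gives a reaction energy of -21.9 kcal/mol in electronic energy between the separate, relaxed molecules of the two sides at ωB97M-V/def2-TZVP//B3LYP-D3(BJ)/def2-SVP in the gas phase. A continuum of acetonitrile also has its say on the climb: going from the gas phase to the SMD (solvation model based on density) continuum model of acetonitrile at B3LYP-D3(BJ)/def2-SVP, in electronic energy, lowers the barrier, counted from the reactant at its lowest located minimum, by 4.0 kcal/mol. For the climb itself we have a barrier in electronic energy above the reactant at its lowest located minimum at B3LYP-D3(BJ)/def2-SVP in the gas phase that comes to 14.6 kcal/mol. Computed on the same structures is a barrier in electronic energy above the reactant at its lowest located minimum at ωB97M-V/def2-TZVP//B3LYP-D3(BJ)/def2-SVP in the gas phase that comes to 17.6 kcal/mol. The blind forecast of 20.0 kcal/mol for the barrier in electronic energy above the reactant at its lowest located minimum at ωB97M-V/def2-TZVP//B3LYP-D3(BJ)/def2-SVP in the gas phase was 2.4 kcal/mol too high.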